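At the reactant end of the path lies `C[C:4]#[N+:7][N-:2][C:6](=[C:1](C)[CH3:10])c1cccc(F)c1`, and none of its bonds has started to change. A methyl group stands on C4, which is triple-bonded to N7. N7 carries a positive formal charge and N2 a negative one. N2 is joined to C6, which bears a fluorophenyl ring and a double bond to C1. C1 holds two methyl groups, and one of them, C10, carries the hydrogen H10. The chain from C10 to C4 runs through C1, C6, N2 and N7. The fluorophenyl ring is the only ring in the molecule.

Drawn with its labels, the change is `C[C:4]#[N+:7][N-:2][C:6](c1cccc(F)c1)=[C:1](C)[CH3:10]>>C/[CH:4]=[N:7]/[N:2]=[C:6](/c1cccc(F)c1)[C:1](C)=[CH2:10]`. H10-C4 forms and H10-C10 breaks. C10-C1 rises to a double bond, C6-N2 rises to a double bond and C1-C6 drops to a single bond. In the drawn product, C4 carries the former H10 and a methyl group and has a double bond to N7, N7 is singly bonded to N2, and C1 bears a methylene end, C10. The step drawn here, read from left to right, is a [1,6] shift of hydrogen from a methyl group, cis to the dipole on the far carbon of the vinyl group, to the nitrile carbon of an N-vinyl nitrile imine, giving an azine. This shift is one of two rival steps of this nitrile imine, and this calculation does not show it to beat the other, ring closure to a 4H-pyrazole.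

For everything that comes next, the level is B3LYP-D3(BJ)/def2-SVP in the gas phase, the energies are given in electronic energy and a barrier is counted from the minimum at the reactant end of the path, unless something else is named. Likewise, the charges are IAO charges and the bond orders are of Wiberg's kind, in the IAO basis. What lengths do H10-C4 and H10-C10 have near the start of the stretch in which the bonds change, and what is the energy there? In the calculation, 6% into the stretch of the path in which the bonds change, the electronic energy at B3LYP-D3(BJ)/def2-SVP in the gas phase stands at 9.0 kcal/mol above the minimum at the reactant end of the path; H10-C4 is 1.95 Å long (bond order 0.06), H10-C10 is 1.11 Å long (0.88).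

The next landmark on the path is the transition state. Where does it lie? The transition state comes at 50% of the stretch of the path in which the bonds change. Judged by how far the bond changes have come at the transition state, 44% on average (under 40% early, over 60% late), the transition state is central; the per cent of the stretch says where it lies on the way, which is another measure. The path has a single stage.

How high does the energy stand at that transition state? The computed path has a barrier that comes to 18.1 kcal/mol above the minimum at the reactant end of the path, in electronic energy at B3LYP-D3(BJ)/def2-SVP in the gas phase. Beside it stands a barrier that comes to 21.6 kcal/mol above the minimum at the reactant end of the path, in electronic energy at ωB97M-V/def2-TZVP//B3LYP-D3(BJ)/def2-SVP in the gas phase.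

What do H10-C4 and H10-C10 measure once the path has passed the transition state? 73% into the stretch of the path in which the bonds change, the electronic energy at B3LYP-D3(BJ)/def2-SVP in the gas phase stands at 8.2 kcal/mol above the minimum at the reactant end of the path; H10-C4 is 1.13 Å long (bond order 0.79), H10-C10 is 1.72 Å long (0.13). The point at 73% of that stretch is not the path's end: its energy stands 33.6 kcal/mol above the minimum at the product end of the path. The calculation gives a reaction energy that comes to -25.4 kcal/mol between the minima at the two ends of the path, in electronic energy at B3LYP-D3(BJ)/def2-SVP in the gas phase.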